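In `C[SiH:4](C)[CH2:9]/[CH:3]=[CH:8]/c1cccc(F)c1>>C[SiH:4](C)[C@H:8](c1cccc(F)c1)[CH:3]=[CH2:9]`, two methyl groups and a hydrogen sit on the silicon atom Si4. On the left of the arrow, the fourth bond of Si4 goes to the methylene carbon C9, which is joined to C3. C3 is joined by a double bond to C8, and C8 carries a hydrogen and a phenyl ring with a fluorine atom in the meta position. On the right of the arrow, Si4 stands on C8, the carbon with the ring, and C9 has become a methylene end.

The step drawn here, read from left to right, is a 1,3-silyl shift of an allylsilane.

Si4-C8 forms and Si4-C9 breaks, while C9-C3 rises to a double bond and C3-C8 drops to a single bond. Both methyl groups, the hydrogen on Si4 and the ring keep their places as drawn, and C8 is a stereocentre in the drawn product. C3 and C8 carry one hydrogen each on both sides of the arrow, and C9 carries two on both sides. So silicon travels from one end of the chain of C9, C3 and C8 to the other, and the chain stays three carbons long. The drawing gives connectivity alone; the heights and the timing of the changes at Si4 come from the calculation.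

Energies are given in electronic energy at B3LYP-D3(BJ)/def2-SVP in the gas phase, unless something else is named, and a barrier is counted from the minimum at the reactant end of the path, and bond orders are Wiberg bond orders in the IAO basis. Following the distances from Si4 to C8 and C9, one finds that at 25% of the stretch of the path in which the bonds change the electronic energy at B3LYP-D3(BJ)/def2-SVP in the gas phase is 36.4 kcal/mol above the minimum at the reactant end of the path, with Si4-C8 at 2.67 Å (bond order 0.05), Si4-C9 at 2.09 Å (0.58). How high is the barrier for moving Si4 from C9 to C8? The calculation gives a barrier of 47.6 kcal/mol in electronic energy above the minimum at the reactant end of the path at B3LYP-D3(BJ)/def2-SVP in the gas phase and, beside it, a barrier of 47.3 kcal/mol in electronic energy above the minimum at the reactant end of the path at ωB97M-V/def2-TZVP//B3LYP-D3(BJ)/def2-SVP in the gas phase.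

Where does the transition state lie on the way of Si4 from C9 to C8? The transition state lies at 55% of the stretch of the path in which the bonds change, and judged by how far the bond changes have come, the transition state is central. Do Si4-C8 and Si4-C9 change together, or one after the other? Along the path Si4-C9 changes before Si4-C8. Si4-C9 reaches half of its change at 35% of the stretch of the path in which the bonds change, and Si4-C8 reaches half of its change at 70% of that stretch. Along the path the bonds change in one stage.

Si4 is the atom to look at again: at 76% of the stretch of the path in which the bonds change the electronic energy at B3LYP-D3(BJ)/def2-SVP in the gas phase is 41.4 kcal/mol above the minimum at the reactant end of the path, with Si4-C8 at 2.17 Å (bond order 0.51), Si4-C9 at 2.67 Å (0.07). At 76% of that stretch the path is not yet at its end: the energy there lies 36.0 kcal/mol above the minimum at the product end of the path. The step has a 5.4 kcal/mol reaction energy in electronic energy between the minima at the two ends of the path at B3LYP-D3(BJ)/def2-SVP in the gas phase.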